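Which bonds change in the step `N#Cc1cc[c:7]([N+:4]#[C-:2])cc1>>N#Cc1cc[c:7]([C:2]#[N:4])cc1`, what stands at the reacting atoms, and how high is the barrier of this step?

The bond C7-C2 has to form and the bond C7-N4 has to break. The step drawn here, read from left to right, is a rearrangement of an isocyanide to a nitrile.

The reactant `[C-:2]#[N+:4][c:7]1ccc(C#N)cc1` is built on a benzene ring with two substituents para to each other. The ring has six carbon atoms, and four of them carry hydrogen. One ring carbon, C7, is joined to its two ring neighbours and to the nitrogen N4 of the isocyano group. N4 carries a formal positive charge and is triply bonded to the terminal carbon C2, which carries a formal negative charge and has no other neighbour. The ring position para to C7 bears a cyano group, attached through its carbon. That group carries no labels, and none of its bonds stands among those that change.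

The two-atom unit made of C2 and N4 stays in one piece as drawn: a carbon-nitrogen triple bond joins these two atoms on both sides of the arrow. What changes is the atom of that unit attached to the ring, and the change takes place at the single ring carbon C7. In the product `N#Cc1cc[c:7]([C:2]#[N:4])cc1`, the new bond C7-C2 ties C2 to the ring, C2 bears N4 as a terminal atom, and both atoms are free of formal charge.

Both barriers are electronic energies in the gas phase, counted from the reactant at its lowest located minimum, on geometries from B3LYP-D3(BJ)/def2-SVP. The barrier of this step: 42.4 kcal/mol at B3LYP-D3(BJ)/def2-SVP; 39.7 kcal/mol at B3LYP-D3(BJ)/def2-TZVP; the move, -2.7 kcal/mol. Among the 192 steps of its class computed alike the median move is -2.8 kcal/mol; between -3.4 kcal/mol and -2.5 kcal/mol lie eight of ten: this step lies inside that span. A next step of this class computed alike: its barrier at B3LYP-D3(BJ)/def2-SVP plus the class's median, give or take 0.6 kcal/mol, is what to expect at B3LYP-D3(BJ)/def2-TZVP: it held in eight of ten or more of these steps. For this step the sum is 39.6 kcal/mol and the barrier at B3LYP-D3(BJ)/def2-TZVP 39.7 kcal/mol: 0.1 kcal/mol apart, within the allowance.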